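Let us start, friends, with what sits on the reacting atoms in `CC(C)(c1cc(F)cc(F)c1)[C:8]#[CH:4].C[S:6][OH:5]>>CC(C)(c1cc(F)cc(F)c1)/[CH:8]=[CH:4]/[S@@:6](C)=[O:5]`. On the alkyne, C4 carries one hydrogen, and C8 is joined to a carbon with two methyl groups and a difluorophenyl ring. On the other molecule, S6 bears a methyl group and O5, and O5 bears H5. Reading the two sides of the drawing, we see that C8-H5 and C4-S6 form and O5-H5 breaks, all in the same step. As drawn, from left to right, this step is a syn addition of a sulfenic acid to an alkyne over five centres, giving the vinyl sulfoxide.

We optimise the saddle point and the minima on both sides at B3LYP-D3(BJ)/def2-SVP, and every other level here is a single point on those structures. Two questions go on the board. How high is the barrier at each level? And how far does each single point lie from the geometry's own level?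

Unless something else is named, an energy here is an electronic energy at B3LYP-D3(BJ)/def2-SVP in the gas phase, and a barrier is counted from the separated molecules. Our computed starting figure is an 8.8 kcal/mol barrier in electronic energy above the separated molecules at B3LYP-D3(BJ)/def2-SVP in the gas phase. The first single point brings a 15.6 kcal/mol barrier in electronic energy above the separated molecules at M06-2X/def2-TZVP//B3LYP-D3(BJ)/def2-SVP in the gas phase. The second entry on the board is a 7.2 kcal/mol barrier in electronic energy above the separated molecules at PBE0-D3(BJ)/def2-TZVP//B3LYP-D3(BJ)/def2-SVP in the gas phase. Then we write down a 17.0 kcal/mol barrier in electronic energy above the separated molecules at ωB97X-D/6-311+G(d,p)//B3LYP-D3(BJ)/def2-SVP in the gas phase. Our last entry in this group is a 14.3 kcal/mol barrier in electronic energy above the separated molecules at ωB97X-D/def2-TZVP//B3LYP-D3(BJ)/def2-SVP in the gas phase.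

Now we turn to the product side, taking the levels in the same sequence. We begin with a reaction energy in electronic energy between the separate, relaxed molecules of the two sides at B3LYP-D3(BJ)/def2-SVP in the gas phase that comes to -26.4 kcal/mol. Beneath it we write a reaction energy in electronic energy between the separate, relaxed molecules of the two sides at M06-2X/def2-TZVP//B3LYP-D3(BJ)/def2-SVP in the gas phase that comes to -28.2 kcal/mol. The next line holds a reaction energy in electronic energy between the separate, relaxed molecules of the two sides at PBE0-D3(BJ)/def2-TZVP//B3LYP-D3(BJ)/def2-SVP in the gas phase that comes to -37.9 kcal/mol. Then comes a reaction energy in electronic energy between the separate, relaxed molecules of the two sides at ωB97X-D/6-311+G(d,p)//B3LYP-D3(BJ)/def2-SVP in the gas phase that comes to -24.2 kcal/mol. The final line carries a reaction energy in electronic energy between the separate, relaxed molecules of the two sides at ωB97X-D/def2-TZVP//B3LYP-D3(BJ)/def2-SVP in the gas phase that comes to -33.1 kcal/mol.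

That leaves our second question, so we return to the barriers and set each single point against the level of the geometry. Going from B3LYP-D3(BJ)/def2-SVP to M06-2X/def2-TZVP//B3LYP-D3(BJ)/def2-SVP, in electronic energy in the gas phase, raises the barrier, counted from the separated molecules, by 6.8 kcal/mol. Next, going from B3LYP-D3(BJ)/def2-SVP to PBE0-D3(BJ)/def2-TZVP//B3LYP-D3(BJ)/def2-SVP, in electronic energy in the gas phase, lowers the barrier, counted from the separated molecules, by 1.6 kcal/mol. Third on the board, going from B3LYP-D3(BJ)/def2-SVP to ωB97X-D/6-311+G(d,p)//B3LYP-D3(BJ)/def2-SVP, in electronic energy in the gas phase, raises the barrier, counted from the separated molecules, by 8.2 kcal/mol. Finally, going from B3LYP-D3(BJ)/def2-SVP to ωB97X-D/def2-TZVP//B3LYP-D3(BJ)/def2-SVP, in electronic energy in the gas phase, raises the barrier, counted from the separated molecules, by 5.5 kcal/mol.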